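Which bonds change, and between which labelled atoms, in `[CH:8]#[N+:1][NH-:5].CCOC(=O)[CH:7]=[C:9](C)C>>CCOC(=O)[C@@H:7]1[CH:8]=[N:1][NH:5][C:9]1(C)C`? As drawn, `[CH:8]#[N+:1][NH-:5]` is a chain of three atoms: C8 carries one hydrogen and is triply bonded to N1, N1 bears a formal positive charge, and N5 carries one hydrogen and a formal negative charge. In `CCOC(=O)[CH:7]=[C:9](C)C`, C7 carries one hydrogen and the ethyl ester group, and C9, its double-bond partner, carries two methyl groups. As drawn, from left to right, this step is a 1,3-dipolar cycloaddition of a nitrile imine to an alkene. C8-C7 forms, joining the carbon end of the chain to the alkene carbon with the ester group. N5-C9 forms, joining the nitrogen end of the chain to the alkene carbon with the two methyl groups. C7-C9 drops to a single bond. C8-N1, triple in the reactant as drawn, is double in `CCOC(=O)[C@@H:7]1[CH:8]=[N:1][NH:5][C:9]1(C)C`, and that product carries no formal charges. Its ring has five members, in the sequence C7, C8, N1, N5, C9. C7 is drawn there as a stereocentre with one defined configuration. All barriers rest on electronic energies from B3LYP-D3(BJ)/def2-SVP; no structure was relaxed in a solvent model: each such model acts on the gas-phase geometries as they are; a barrier is counted from the separated molecules. This step has a barrier of 3.6 kcal/mol in the gas phase and one of 5.8 kcal/mol in a conductor-like polarizable continuum model of acetonitrile: a change of +2.2 kcal/mol. Across the 217 steps counted in this class, the shifts centre on a median of +2.2 kcal/mol, with eight of ten inside +1.4 kcal/mol to +3.0 kcal/mol; this step, itself counted, lies within that span. For a further step that belongs to this class, add 2.2 kcal/mol to the value in the gas phase, and the result estimates that step's barrier in the conductor-like model of acetonitrile, the margin being 0.8 kcal/mol, the farthest that the span runs from its median; the margin tells how well the one medium's barrier can stand in for the other's, nothing on the continuum model's accuracy. Put to this step, the rule gives 3.6 kcal/mol plus 2.2 kcal/mol, or 5.8 kcal/mol: to the tenth the barrier computed in the conductor-like model of acetonitrile; with nothing added the gap would be 2.2 kcal/mol.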